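How far does the barrier of this step depend on the method used to compute it, and what should I allow for on the next step of its kind?

Good question, and the answer starts with the groups drawn on and next to the reacting atoms: `C[C@@H](N)[N@@H+:8]([O-:7])[C:4](C)(C)C>>CC(N)[NH:8][O:7][C:4](C)(C)C`. A class here gathers steps in which the same bonds change; in this step a carbon-oxygen bond forms and a carbon-nitrogen bond breaks; its fellow members are steps that start from one molecule, from a public data set, recomputed here. Of a structure only the changing bonds, and which of them have an atom in common, decide on membership; 10 non-hydrogen atoms is the largest member's size.

C4 is the carbon of a tert-butyl group: it carries three methyl groups, and its fourth bond goes to N8. N8 holds a formal plus charge and bears four atoms: C4, O7, one hydrogen and a carbon. That carbon carries a methyl group, an amino group and one hydrogen. O7 is bonded to N8 alone and holds a formal minus charge. The reactant is an amine oxide, one molecule that is neutral overall. C4 and O7 are both bonded to N8 in the reactant, so the tert-butyl group passes from nitrogen to its neighbour oxygen: C4-N8 breaks and C4-O7 forms. The product carries no formal charges. Its new bond joins C4 to O7, O7 now bears C4 and N8, and N8 now bears O7, one hydrogen and the carbon with the amino group.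

Barriers from the minimum at the reactant end of the path, in electronic energy, in the gas phase, on geometries optimised at B3LYP-D3(BJ)/def2-SVP. -3.6 kcal/mol: by so much this step's barrier moves from M06-2X/def2-TZVP, 60.7 kcal/mol, to ωB97M-V/def2-TZVP, 57.1 kcal/mol. The class's own record, 145 steps computed alike: a median move of -2.1 kcal/mol, eight of ten from -3.2 kcal/mol to +0.1 kcal/mol: this step lies under the lower end of that span. The class's median move, -2.1 kcal/mol, is smaller than the allowance, so it is the allowance that counts; for a next step computed alike expect the barrier at ωB97M-V/def2-TZVP within 2.2 kcal/mol of its barrier at M06-2X/def2-TZVP plus the class's median: the sum lay that near in eight of ten or more of the steps counted. Taken as it is, this step's barrier at M06-2X/def2-TZVP misses the one at ωB97M-V/def2-TZVP by 3.6 kcal/mol; with the median added it reads 58.6 kcal/mol and misses by 1.5 kcal/mol: within the allowance; that allowance is the span's longer side from the median: a step can lie beyond the end nearer the median and within the allowance. The 145 steps counted include this step.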